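In `COC(OC)[C@H:7](C)[OH:3].FC[CH:5]=[O:8]>>COC(OC)[C:7](C)=[O:3].FC[CH2:5][OH:8]` the bonds to be made are H7-C5 and H3-O8, and the bonds to be broken are H7-C7 and O3-H3. Read off the drawing, H7 passes from C7 to C5, and H3 passes from O3 to O8. C7-O3 rises to a double bond, and C5-O8 drops to a single bond. C7 carries a methyl group and the carbon with the two methoxy groups; C5 carries the fluoromethyl group.

The step drawn here, read from left to right, is an uncatalysed transfer of two hydrogens from an alcohol to a carbonyl group.

Where do the structures come from? The saddle point and the minima on both sides were optimised at B3LYP-D3(BJ)/def2-SVP, and every other level named below is a single point on those structures. Two questions stay open. How high is the barrier at each level? How far does each barrier lie from the one at the level of the optimisation?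

What does the level of the optimisation itself give for this saddle point? Energies are given in electronic energy at B3LYP-D3(BJ)/def2-SVP in the gas phase and a barrier is counted from the separated molecules, unless something else is named. The calculation arrives at a 15.8 kcal/mol barrier in electronic energy above the separated molecules at B3LYP-D3(BJ)/def2-SVP in the gas phase.

What do the single points give for the same saddle point? Taking the levels in the order of their names, the first single point comes to a 14.0 kcal/mol barrier in electronic energy above the separated molecules at PBE0-D3(BJ)/def2-SVP//B3LYP-D3(BJ)/def2-SVP in the gas phase. The next one comes to a 19.3 kcal/mol barrier in electronic energy above the separated molecules at PBE0-D3(BJ)/def2-TZVP//B3LYP-D3(BJ)/def2-SVP in the gas phase. Then stands a 25.7 kcal/mol barrier in electronic energy above the separated molecules at M06-2X/6-311+G(d,p)//B3LYP-D3(BJ)/def2-SVP in the gas phase. Beside it stands a 25.4 kcal/mol barrier in electronic energy above the separated molecules at M06-2X/def2-TZVP//B3LYP-D3(BJ)/def2-SVP in the gas phase. The last single point yields a 25.8 kcal/mol barrier in electronic energy above the separated molecules at ωB97X-D/6-311+G(d,p)//B3LYP-D3(BJ)/def2-SVP in the gas phase.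

What about the energy of the whole step, from one side of the arrow to the other? The level of the optimisation has a reaction energy that comes to -4.3 kcal/mol in electronic energy between the separate, relaxed molecules of the two sides at B3LYP-D3(BJ)/def2-SVP in the gas phase. In the same order of levels, the single points give a reaction energy that comes to -4.1 kcal/mol in electronic energy between the separate, relaxed molecules of the two sides at PBE0-D3(BJ)/def2-SVP//B3LYP-D3(BJ)/def2-SVP in the gas phase, and then a reaction energy that comes to -4.6 kcal/mol in electronic energy between the separate, relaxed molecules of the two sides at PBE0-D3(BJ)/def2-TZVP//B3LYP-D3(BJ)/def2-SVP in the gas phase. Next stand a reaction energy that comes to -4.0 kcal/mol in electronic energy between the separate, relaxed molecules of the two sides at M06-2X/6-311+G(d,p)//B3LYP-D3(BJ)/def2-SVP in the gas phase and a reaction energy that comes to -4.0 kcal/mol in electronic energy between the separate, relaxed molecules of the two sides at M06-2X/def2-TZVP//B3LYP-D3(BJ)/def2-SVP in the gas phase. The remaining single point has a reaction energy that comes to -4.0 kcal/mol in electronic energy between the separate, relaxed molecules of the two sides at ωB97X-D/6-311+G(d,p)//B3LYP-D3(BJ)/def2-SVP in the gas phase.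

That leaves the second question: what is the shift of the barrier at each single point, set against the level of the optimisation? Once again in the same order, going from B3LYP-D3(BJ)/def2-SVP to PBE0-D3(BJ)/def2-SVP//B3LYP-D3(BJ)/def2-SVP, in electronic energy in the gas phase, lowers the barrier, counted from the separated molecules, by 1.8 kcal/mol. Next, going from B3LYP-D3(BJ)/def2-SVP to PBE0-D3(BJ)/def2-TZVP//B3LYP-D3(BJ)/def2-SVP, in electronic energy in the gas phase, raises the barrier, counted from the separated molecules, by 3.5 kcal/mol. For the third single point, going from B3LYP-D3(BJ)/def2-SVP to M06-2X/6-311+G(d,p)//B3LYP-D3(BJ)/def2-SVP, in electronic energy in the gas phase, raises the barrier, counted from the separated molecules, by 9.9 kcal/mol. For the fourth, going from B3LYP-D3(BJ)/def2-SVP to M06-2X/def2-TZVP//B3LYP-D3(BJ)/def2-SVP, in electronic energy in the gas phase, raises the barrier, counted from the separated molecules, by 9.6 kcal/mol. Finally, going from B3LYP-D3(BJ)/def2-SVP to ωB97X-D/6-311+G(d,p)//B3LYP-D3(BJ)/def2-SVP, in electronic energy in the gas phase, raises the barrier, counted from the separated molecules, by 10.0 kcal/mol.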